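`C[C:10](=[O:6])[C:1](C1CCC1)=[C:8]=[O:4].FC(F)(F)[CH:9]=[O:2]>>C[C:10]1=[C:1](C2CCC2)[C:8](=[O:4])[O:2][C@@H:9](C(F)(F)F)[O:6]1`

`CC(C)[C:1]([C:10](C)=[O:6])=[C:8]=[O:4].FC(F)(F)[CH:9]=[O:2]>>CC(C)[C:1]1=[C:10](C)[O:6][C@@H:9](C(F)(F)F)[O:2][C:8]1=[O:4]`

Taken from left to right as drawn, each of the two reactions is a [4+2] cycloaddition of an alpha-oxoketene with a carbonyl compound to a 1,3-dioxin-4-one.

The cyclobutyl member and the isopropyl member start from the same pairing, and the same kind of ring comes out of each. On the left-hand side of each stand two molecules. One is the aldehyde with a trifluoromethyl group on C9 and its carbonyl oxygen O2. The other is a ketene: C8 holds O4 and is doubly bonded to C1, and C1 also holds an acetyl group, made up of C10, a methyl group and O6. On the right-hand side of each stands one molecule, built around a six-membered ring. Going round that ring, the atoms are C10, C1, C8, O2, C9 and O6.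

The right-hand side has two bonds that the left-hand side lacks: O6-C9 and C8-O2. As drawn, no bond breaks. C9-O2 drops to a single bond, O6-C10 drops to a single bond and C1-C8 drops to a single bond, while C10-C1 rises to a double bond.

The one group that changes is the group on C1: a cyclobutyl group in the cyclobutyl member, an isopropyl group in the isopropyl member. It sits on an atom whose bonds change, on both sides of the arrow. On the left-hand side C1 is the ketene carbon between C10 and C8; on the right-hand side it is the ring carbon doubly bonded to C10. C1 is an end of neither new bond. It is next to C8, one end of C8-O2, and next to C10, which holds O6, one end of O6-C9.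

A difference of 1.0 kcal/mol or less is too close to call; above that, the lower reaction energy is the more negative or less positive one; the four reaction energies are electronic energies, computed for the gas phase; the structures of reactants and products were optimised once, at B3LYP-D3(BJ)/def2-SVP, and both levels use them; a reaction energy is, for both members, the difference between the separate, relaxed molecules of the two sides, left-hand side subtracted from right-hand side.

For the reaction energy at B3LYP-D3(BJ)/def2-SVP the calculation returns -36.0 kcal/mol for the cyclobutyl member and -35.4 kcal/mol for the isopropyl member; the two differ by 0.6 kcal/mol: too close to call.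

Taken at B3LYP-D3(BJ)/def2-TZVP, the reaction energy is -27.6 kcal/mol in the cyclobutyl member's case and -25.8 kcal/mol in the isopropyl member's; the cyclobutyl member's reaction energy is the lower of the two, by 1.8 kcal/mol.

Subtracting the cyclobutyl member's reaction energy from the isopropyl member's gives the energy of a formal exchange: the isopropyl member's reaction forwards, the cyclobutyl member's backwards.

On going from B3LYP-D3(BJ)/def2-SVP to B3LYP-D3(BJ)/def2-TZVP the reaction energy of the cyclobutyl member shifts by +8.4 kcal/mol, the one of the isopropyl member by +9.6 kcal/mol; with its sign, the difference is +0.6 kcal/mol before and +1.8 kcal/mol after the change, 1.2 kcal/mol apart.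

For 824 counted pairs from 468 reactions of the class, 0.5 kcal/mol is the median size of a difference's change, 7.5 kcal/mol that of a reaction energy's shift; in eight pairs out of ten the change is 1.0 kcal/mol or less; 551 pairs can be ranked at B3LYP-D3(BJ)/def2-SVP, and at B3LYP-D3(BJ)/def2-TZVP the ranking is unchanged in 502, reversed in none and lost, as too close, in 49; this pair is one of the pairs counted for the class.

Looking ahead to the next pair of this class, carry the difference at B3LYP-D3(BJ)/def2-SVP over unchanged; eight times out of ten the difference at B3LYP-D3(BJ)/def2-TZVP lies within 1.0 kcal/mol of that; in 502 of the 551 ranked pairs the lower member stays the same; single reaction energies are shifted at least twice as much, 7.5 kcal/mol against 0.5 kcal/mol in the median; agreement between the two settings is counted; the accuracy of either level is a separate matter.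

In this pair the difference changes by 1.2 kcal/mol, outside the rule's 1.0 kcal/mol; and a ranking is possible at B3LYP-D3(BJ)/def2-TZVP (the cyclobutyl member lower) but not at B3LYP-D3(BJ)/def2-SVP.

How often such an estimate holds was counted on some computed cases of the class; for further cases it may hold less often.

B3LYP-D3(BJ)/def2-TZVP puts the reaction energies too high: on the same geometries ωB97M-V/def2-TZVP gives -34.9 kcal/mol for the cyclobutyl member and -32.9 kcal/mol for the isopropyl member.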